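`Cl[C:5]([CH:6]=[CH2:8])=[CH2:4].O=C1C=C(Br)C(=O)[CH:7]=[CH:3]1`

At the saddle point the reacting atoms C4, C5, C6, C8, C7 and C3 form a ring of six atoms, and every bond that changes in this step lies in that ring. The diene `Cl[C:5]([CH:6]=[CH2:8])=[CH2:4]` supplies four of these carbons: C4 and C8 are its two methylene ends, C5 bears the chlorine, and C6 is the inner carbon next to C8. The quinone `O=C1C=C(Br)C(=O)[CH:7]=[CH:3]1` supplies C7 and C3, the two carbons of the ring double bond that carries only hydrogen atoms; the bromine stands on the other double bond of that ring, which takes no part. Two bonds form: C8-C7 is a new bond, and C4-C3 is a new bond as well. Within the diene, C8-C6 drops to a single bond and C5-C4 drops to a single bond, while C6-C5 rises to a double bond. In the quinone, C7-C3 drops to a single bond. The product `O=C1C=C(Br)C(=O)[C@@H:7]2[CH2:8][CH:6]=[C:5](Cl)[CH2:4][C@H:3]12` thus holds a new cyclohexene fused to the old ring along C7-C3, with the chlorine on the new double bond. The approach is endo.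

The saddle point and the minima on both sides of it were optimised at B3LYP-D3(BJ)/def2-SVP in the gas phase; all other levels are single points on those geometries. How high is the barrier of this step, and how far does the number differ when the level is exchanged? An energy needs its convention: barriers are counted from the separated molecules; unless something else is named they are given in electronic energy, in the gas phase, at B3LYP-D3(BJ)/def2-SVP.

The shifts come ahead of the barriers, beginning with the two levels that keep the same functional name. For one of them, in electronic energy in the gas phase, the change from B3LYP-D3(BJ)/def2-SVP to B3LYP/6-31G(d)//B3LYP-D3(BJ)/def2-SVP raises the barrier, counted from the separated molecules, by 13.7 kcal/mol (this shift includes the effect of dropping the dispersion correction). For the other, in electronic energy in the gas phase, the change from B3LYP-D3(BJ)/def2-SVP to B3LYP/def2-SVP//B3LYP-D3(BJ)/def2-SVP raises the barrier, counted from the separated molecules, by 13.9 kcal/mol. Three levels with the triple-zeta basis set remain. With one of these, in electronic energy in the gas phase, the change from B3LYP-D3(BJ)/def2-SVP to M06-2X/def2-TZVP//B3LYP-D3(BJ)/def2-SVP raises the barrier, counted from the separated molecules, by 6.7 kcal/mol. Next, in electronic energy in the gas phase, the change from B3LYP-D3(BJ)/def2-SVP to PBE0-D3(BJ)/def2-TZVP//B3LYP-D3(BJ)/def2-SVP raises the barrier, counted from the separated molecules, by 1.3 kcal/mol. Finally, in electronic energy in the gas phase, the change from B3LYP-D3(BJ)/def2-SVP to ωB97X-D/def2-TZVP//B3LYP-D3(BJ)/def2-SVP raises the barrier, counted from the separated molecules, by 8.6 kcal/mol.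

What, then, are the barriers themselves? Level by level, the barrier in electronic energy above the separated molecules in the gas phase, always with the saddle point and the minima on both sides as optimised at B3LYP-D3(BJ)/def2-SVP, comes to 5.8 kcal/mol at B3LYP-D3(BJ)/def2-SVP, 19.5 kcal/mol at B3LYP/6-31G(d), 19.7 kcal/mol at B3LYP/def2-SVP, 12.5 kcal/mol at M06-2X/def2-TZVP, 7.1 kcal/mol at PBE0-D3(BJ)/def2-TZVP and 14.5 kcal/mol at ωB97X-D/def2-TZVP.

What does the step release once both new bonds are closed? The geometry's own level yields a reaction energy in electronic energy between the separate, relaxed molecules of the two sides at B3LYP-D3(BJ)/def2-SVP in the gas phase that comes to -44.5 kcal/mol. The single points then supply a reaction energy in electronic energy between the separate, relaxed molecules of the two sides at B3LYP/6-31G(d)//B3LYP-D3(BJ)/def2-SVP in the gas phase that comes to -34.7 kcal/mol and a reaction energy in electronic energy between the separate, relaxed molecules of the two sides at B3LYP/def2-SVP//B3LYP-D3(BJ)/def2-SVP in the gas phase that comes to -35.2 kcal/mol. The next single point has a reaction energy in electronic energy between the separate, relaxed molecules of the two sides at M06-2X/def2-TZVP//B3LYP-D3(BJ)/def2-SVP in the gas phase that comes to -43.4 kcal/mol. The remaining two levels furnish a reaction energy in electronic energy between the separate, relaxed molecules of the two sides at PBE0-D3(BJ)/def2-TZVP//B3LYP-D3(BJ)/def2-SVP in the gas phase that comes to -48.5 kcal/mol and a reaction energy in electronic energy between the separate, relaxed molecules of the two sides at ωB97X-D/def2-TZVP//B3LYP-D3(BJ)/def2-SVP in the gas phase that comes to -45.4 kcal/mol.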